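Student: When this aminomethylfuran closes up into the bicyclic isomer, what actually happens along the way, and how high is the hill?

Let us begin with what the drawing shows. The reactant `C[c:4]1[cH:1]o[cH:3][c:9]1N` is a five-membered ring holding one oxygen. The two carbons beside that oxygen are C1 and C3, and each carries a hydrogen. The other two ring carbons are C4 and C9. C4 bears the methyl group and is joined to C1; C9 bears the amino group and is joined to C3. The two substituents thus stand on neighbouring carbons, opposite the oxygen.

Now look at the product, `C[C:4]1=[C:9](N)[CH:3]2O[CH:1]21`. C1 and C3 are still both attached to the oxygen, but they are now also attached to each other. That gives a three-membered ring of oxygen and two carbons, fused along one edge to a four-membered ring made of carbons alone. The only bond that forms is C3-C1. In the drawing of the four-membered ring, C9-C4 rises to a double bond, while C9-C3 drops to a single bond and C4-C1 drops to a single bond. No bond is broken outright.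

That leaves several things open. How high is the barrier? Where on the way does the transition state lie? How long is C3-C1 there, and how much of a bond is it? Do the four changes come in one go or in separate phases?

Two conventions are needed for what comes next. For the bonding, by bond order is meant the Wiberg bond order in the IAO basis. For the energetics, energies are given in electronic energy at B3LYP-D3(BJ)/def2-SVP in the gas phase, unless something else is named, and a barrier is counted from the minimum at the reactant end of the path.

On the question of phases, along the path the bonds change in one stage. We can then walk the path with our eyes on one distance, the gap between the two carbons that flank the oxygen.

The place to stop is the top of the hill, where the thing to look at is the C3-C1 contact. In the calculation, 22% into the stretch of the path in which the bonds change, the electronic energy at B3LYP-D3(BJ)/def2-SVP in the gas phase stands at 96.6 kcal/mol above the minimum at the reactant end of the path; C3-C1 is 1.97 Å long (bond order 0.48). As a measure of its position, judged by how far the bond changes have come, the transition state is central.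

For the height itself, the path's top corresponds to a barrier of 96.6 kcal/mol in electronic energy above the minimum at the reactant end of the path at B3LYP-D3(BJ)/def2-SVP in the gas phase. A single-point energy on the same geometries yields a barrier of 95.1 kcal/mol in electronic energy above the minimum at the reactant end of the path at ωB97M-V/def2-TZVP//B3LYP-D3(BJ)/def2-SVP in the gas phase.

From the top we go on toward the product end. What to watch now is the same pair of carbons, and where the energy stands once the small ring is close to its final shape. Compare the entries for length, bond order and energy with those at the top yourself; that comparison is the useful part of the walk. Close to the product end, 91% into the stretch of the path in which the bonds change, the electronic energy at B3LYP-D3(BJ)/def2-SVP in the gas phase stands at 73.9 kcal/mol above the minimum at the reactant end of the path; C3-C1 is 1.58 Å long (bond order 0.91).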